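The forecaster thought first of the two differently substituted ends of the alkene in `COC(=O)C[N+:8](=[CH2:6])[O-:1].C/[CH:5]=[CH:7]\OC(F)(F)F>>COC(=O)C[N:8]1[CH2:6][C@H:5](C)[C@H:7](OC(F)(F)F)[O:1]1`. The step drawn here, read from left to right, is a 1,3-dipolar cycloaddition of a nitrone to an alkene. Partner A is `[CH2:6]=[N+:8]([O-:1])CC(=O)OC`, which bears O1, C6 and N8, and partner B is `C/[CH:5]=[CH:7]\OC(F)(F)F`, which bears C5 and C7.

What can be read off the drawing alone? C5 bears the methyl group and C7 bears the trifluoromethoxy group. C6 is the methylene end of the dipole, and N8 carries the chain with the ester group. Two bonds form, C6-C5 and O1-C7, and a ring of five atoms closes through O1, N8, C6, C5 and C7. What has to be settled is the length of each forming bond, the look of the transition state and the height of the barrier.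

The forecaster reasoned that the oxygen on C7 should donate into the double bond and place the largest occupied lobe on C5. It thought the trifluoromethyl group would drain much of that donation. The forecaster expected C6-C5 to be the more advanced bond at the transition state, with O1-C7 trailing it. The forecaster concluded that the weakened donation should keep this unevenness moderate. A central transition state was expected. The forecaster reasoned that a cis-disubstituted alkene with a weakened donor should cost somewhat more than a terminal enol ether.

Now the calculation. Which distance needs checking first? The optimised saddle point has C6-C5 measuring 2.17 Å at the transition state. The forecast of 2.15 Å for C6-C5 proved 0.02 Å too short, which counts as a hit. The same question goes to the oxygen end of the dipole, where the calculation finds O1-C7 measuring 2.17 Å. The forecast of 2.35 Å for O1-C7 proved 0.18 Å too long.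

A distance means little without its end point. What do these two bonds reach? The product end of the path has C6-C5 measuring 1.54 Å at the product end of the path and O1-C7 measuring 1.38 Å.

Lengths still leave open how much bonding is present. By bond order is meant the Wiberg bond order in the IAO basis, by charge the IAO charge, at B3LYP-D3(BJ)/def2-SVP. The saddle point carries C6-C5 with a bond order of 0.39 at the transition state and O1-C7 with a bond order of 0.30. Other bonds of the ring need the same scrutiny. The saddle point also has C6-N8 with a bond order of 1.36, C5-C7 with a bond order of 1.49 and N8-O1 with a bond order of 1.21.

How far along the way to the product do the forming bonds stand? C6-C5 has covered 40% of the way to its product bond order, and O1-C7 has covered 28% of the way to its product bond order. The two forming bonds have made 34% of their change in bond order on average. The blind forecast that the transition state would be central does not hold: the saddle point is early. One further figure sets the two forming bonds side by side: the structure has a synchronicity of 0.84 at the transition state.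

And the course of the path? Along the path the bonds change in one stage.

How much charge has passed between the partners at the saddle point? Partner B has given up 0.03 e of charge at the transition state, and partner A has taken up 0.03 e of charge at the transition state. Which pair of frontier orbitals faces the narrower gap? The gap from the HOMO of partner B to the LUMO of partner A at B3LYP-D3(BJ)/def2-SVP, 6.1 eV, is smaller than the gap from the HOMO of partner A to the LUMO of partner B at B3LYP-D3(BJ)/def2-SVP, 6.4 eV.

Only the energies remain to be asked about. Unless something else is named, barriers are counted from the complex of the two partners and given in electronic energy, in the gas phase, at ωB97M-V/def2-TZVP//B3LYP-D3(BJ)/def2-SVP. What separates the two ends of the path? The calculation gives a reaction energy of -36.9 kcal/mol between the minima at the two ends of the path, in electronic energy at ωB97M-V/def2-TZVP//B3LYP-D3(BJ)/def2-SVP in the gas phase.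

How high is the climb to the saddle point, and does the answer hang on the method? Level after level on the same structures (the saddle point and the minima on both sides, from B3LYP-D3(BJ)/def2-SVP), the barrier in electronic energy above the complex of the two partners in the gas phase reads 15.6 kcal/mol at B3LYP-D3(BJ)/def2-SVP, 14.3 kcal/mol at PBE0-D3(BJ)/def2-SVP, 18.7 kcal/mol at ωB97X-D/6-311+G(d,p), 19.9 kcal/mol at ωB97X-D/def2-TZVP and 18.6 kcal/mol at ωB97M-V/def2-TZVP. The blind forecast of 18.0 kcal/mol for the barrier in electronic energy above the complex of the two partners at ωB97M-V/def2-TZVP//B3LYP-D3(BJ)/def2-SVP in the gas phase proved 0.6 kcal/mol too low, which counts as a hit.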